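`Br[C:7]#[CH:2].Br[B:5](Br)[Br:1]`

In `[CH:2]#[C:7]Br` the carbon C7 carries a bromine and C2, its partner in the triple bond, carries a hydrogen, while the boron B5 of `Br[B:5](Br)[Br:1]` carries three bromines, one of them labelled Br1. The reaction as drawn is `Br[C:7]#[CH:2].Br[B:5](Br)[Br:1]>>Br/[C:7](=[CH:2]/[Br:1])[B:5](Br)Br`. As drawn, from left to right, this step is a haloboration of an alkyne, boron and the halogen adding to one side over four centres. In this drawing C7-B5 forms, C2-Br1 forms and B5-Br1 breaks. The boron ends up on the bromine-bearing carbon, and Br1 ends up on the carbon that carries the hydrogen.

The forecaster reasoned that the electron-deficient boron would approach the pi system and deliver Br1 to C2 in the same event. The forecaster judged this orientation the electronically less favoured one because positive charge remote from boron would build on C2 with only hydrogen to help. It expected that orientation to raise the barrier, and it reasoned that the powerful boron electrophile would offset part of the cost. The forecaster reasoned that a boron-bromine bond and the weak pi bond would be traded for a strong carbon-boron bond and a vinylic carbon-bromine bond. That trade should make the step clearly downhill, and boron on the bromine-bearing carbon should cost the product some stabilisation.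

Turning to numbers, what follows is electronic energy at ωB97M-V/def2-TZVP on geometries from B3LYP-D3(BJ)/def2-SVP in the gas phase wherever nothing else is named, with each barrier counted from the separated molecules. The saddle point presents a 16.0 kcal/mol barrier in electronic energy above the separated molecules at ωB97M-V/def2-TZVP//B3LYP-D3(BJ)/def2-SVP in the gas phase. As for the height of that climb, the blind forecast of 18.0 kcal/mol for the barrier in electronic energy above the separated molecules at ωB97M-V/def2-TZVP//B3LYP-D3(BJ)/def2-SVP in the gas phase came out 2.0 kcal/mol too high, which counts as a hit.

The complex of the two partners offers a second starting point, and from it the calculation finds a 19.5 kcal/mol barrier in electronic energy above the complex of the two partners at ωB97M-V/def2-TZVP//B3LYP-D3(BJ)/def2-SVP in the gas phase. The two zeros can also be set apart directly. Counted from the complex of the two partners the barrier in electronic energy at B3LYP-D3(BJ)/def2-SVP in the gas phase is 4.7 kcal/mol higher than counted from the separated molecules. Keep basis-set superposition in mind: with a double-zeta basis, partners that sit close use each other's basis functions, so the complex and the saddle point both come out a few kcal/mol too low relative to the separated molecules.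

Next the structures stay fixed and the method changes. Keeping the structures of the saddle point and of the minima on both sides as B3LYP-D3(BJ)/def2-SVP gave them, the barrier in electronic energy above the separated molecules in the gas phase is 14.0 kcal/mol at B3LYP-D3(BJ)/def2-SVP, 17.7 kcal/mol at M06-2X/def2-TZVP, 12.0 kcal/mol at PBE0-D3(BJ)/def2-SVP and 16.0 kcal/mol at ωB97M-V/def2-TZVP. Taken against the level of the geometries, in electronic energy in the gas phase, the change from B3LYP-D3(BJ)/def2-SVP to M06-2X/def2-TZVP//B3LYP-D3(BJ)/def2-SVP raises the barrier, counted from the separated molecules, by 3.7 kcal/mol. Beside it stands a second shift: in electronic energy in the gas phase, the change from B3LYP-D3(BJ)/def2-SVP to PBE0-D3(BJ)/def2-SVP//B3LYP-D3(BJ)/def2-SVP lowers the barrier, counted from the separated molecules, by 2.0 kcal/mol.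

Continuum models enter last. Going from the gas phase to a conductor-like polarizable continuum model of toluene at B3LYP-D3(BJ)/def2-SVP, in electronic energy, lowers the barrier, counted from the separated molecules, by 1.8 kcal/mol, and going from the gas phase to the SMD (solvation model based on density) continuum model of toluene at B3LYP-D3(BJ)/def2-SVP, in electronic energy, lowers the barrier, counted from the separated molecules, by 1.6 kcal/mol. Next, going from the gas phase to a conductor-like polarizable continuum model of acetonitrile at B3LYP-D3(BJ)/def2-SVP, in electronic energy, lowers the barrier, counted from the separated molecules, by 3.4 kcal/mol, and going from the gas phase to the SMD (solvation model based on density) continuum model of acetonitrile at B3LYP-D3(BJ)/def2-SVP, in electronic energy, lowers the barrier, counted from the separated molecules, by 3.9 kcal/mol.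

The step leads to the vinylborane `Br/C=C(/Br)B(Br)Br`. The reaction has a -26.6 kcal/mol reaction energy in electronic energy between the separate, relaxed molecules of the two sides at ωB97M-V/def2-TZVP//B3LYP-D3(BJ)/def2-SVP in the gas phase. The blind forecast of -22.0 kcal/mol for the reaction energy in electronic energy between the separate, relaxed molecules of the two sides at ωB97M-V/def2-TZVP//B3LYP-D3(BJ)/def2-SVP in the gas phase came out 4.6 kcal/mol too high. The path shows a -23.1 kcal/mol reaction energy in electronic energy between the minima at the two ends of the path at ωB97M-V/def2-TZVP//B3LYP-D3(BJ)/def2-SVP in the gas phase. The same path shows a -25.9 kcal/mol reaction energy in electronic energy between the minima at the two ends of the path at B3LYP-D3(BJ)/def2-SVP in the gas phase.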